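Five atoms make up the ring in which the bonds change, and the drawing shows where they come from: `CS(=O)(=O)[N:7]=[N+:9]=[N-:4].N#CCOC(=O)[CH:3]=[CH2:2]>>CS(=O)(=O)[N:7]1[N:9]=[N:4][CH2:2][C@@H:3]1C(=O)OCC#N`. N7, N9 and N4 are the three nitrogens of the azide chain, which carries the methylsulfonyl group on N7. C3 and C2 are the two alkene carbons, and C3 carries the ester group with its cyanomethyl arm. Two new bonds close the ring, N7-C3 and N4-C2. The C3-C2 double bond drops to a single bond, and N7-N9 drops to a single bond too.

As drawn, from left to right, this step is a 1,3-dipolar cycloaddition of an azide to an alkene.

Anyone planning this reaction wants one figure for its height, yet one saddle point can be quoted as several figures, all correct. How high is the barrier in bare electronic energy? Where does it stand once zero-point energy, enthalpy and free energy come in? From which starting point does the count run, and where does the step end up?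

Energies are given in electronic energy at ωB97M-V/def2-TZVP//B3LYP-D3(BJ)/def2-SVP in the gas phase and a barrier is counted from the separated molecules, unless something else is named. The bare electronic energy is the base, and here the calculation gives a 17.0 kcal/mol barrier at ωB97M-V/def2-TZVP//B3LYP-D3(BJ)/def2-SVP in the gas phase, in electronic energy, above the separated molecules. With zero-point energy the step has an 18.4 kcal/mol barrier at ωB97M-V/def2-TZVP//B3LYP-D3(BJ)/def2-SVP in the gas phase, in electronic energy with zero-point energy, above the separated molecules.

The enthalpy of activation is the heat content of the saddle point minus that of the starting molecules, taken at constant pressure. For enthalpy the step has a 17.6 kcal/mol barrier at ωB97M-V/def2-TZVP//B3LYP-D3(BJ)/def2-SVP in the gas phase, in enthalpy, above the separated molecules.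

Free energy is the next kind on the way. The harmonic treatment yields a 33.0 kcal/mol barrier at ωB97M-V/def2-TZVP//B3LYP-D3(BJ)/def2-SVP in the gas phase, in free energy (harmonic, 1 atm), above the separated molecules. The treatment of the low modes after Grimme brings a 33.0 kcal/mol barrier at ωB97M-V/def2-TZVP//B3LYP-D3(BJ)/def2-SVP in the gas phase, in free energy (low modes after Grimme, 1 atm), above the separated molecules. Then comes the standard state. The harmonic treatment now stands at a 31.1 kcal/mol barrier at ωB97M-V/def2-TZVP//B3LYP-D3(BJ)/def2-SVP in the gas phase, in free energy (harmonic, 1 M), above the separated molecules. The Grimme treatment stands at a 31.1 kcal/mol barrier at ωB97M-V/def2-TZVP//B3LYP-D3(BJ)/def2-SVP in the gas phase, in free energy (low modes after Grimme, 1 M), above the separated molecules.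

All of these figures count from the separated molecules. The two partners can also sit in a complex, and that complex is a second zero. Counted from it, the step has a 24.8 kcal/mol barrier at ωB97M-V/def2-TZVP//B3LYP-D3(BJ)/def2-SVP in the gas phase, in electronic energy, above the complex of the two partners. In free energy the same zero gives a 27.6 kcal/mol barrier at ωB97M-V/def2-TZVP//B3LYP-D3(BJ)/def2-SVP in the gas phase, in free energy (low modes after Grimme, 1 atm), above the complex of the two partners.

How far apart do the two zeros lie in the calculation that produced the geometries? Counted from the complex of the two partners the barrier in electronic energy at B3LYP-D3(BJ)/def2-SVP in the gas phase is 12.0 kcal/mol higher than counted from the separated molecules. Keep basis-set superposition in mind: with a double-zeta basis, partners that sit close use each other's basis functions, so the complex and the saddle point both come out a few kcal/mol too low relative to the separated molecules.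

Where does the step lead? The step has a reaction energy of -20.1 kcal/mol at ωB97M-V/def2-TZVP//B3LYP-D3(BJ)/def2-SVP in the gas phase, in electronic energy, between the minima at the two ends of the path. The same step shows a reaction energy of -14.6 kcal/mol at B3LYP-D3(BJ)/def2-SVP in the gas phase, in electronic energy, between the minima at the two ends of the path.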